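Two bonds have to be made in `[CH2:2]=[CH:9][CH:3]=[CH2:6].FC[CH:5]=[O:4]>>FC[C@@H:5]1[CH2:2][CH:9]=[CH:3][CH2:6][O:4]1`: C2-C5 and C6-O4. Read the two sides with care and you also see the double bonds change: C2-C9 and C3-C6 drop to single bonds, C5-O4 drops to a single bond, and C9-C3 rises to a double bond. The step drawn here, read from left to right, is a hetero-Diels-Alder reaction of a diene with a heterodienophile. You can count the product ring off the drawing: C5, C2, C9, C3, C6 and O4 make six atoms, and the fluoromethyl group stays on C5.

Where does the structure of the saddle point come from? It was optimised at B3LYP-D3(BJ)/def2-SVP in gas phase, along with the minima on both sides. At the saddle point the reacting atoms form a ring of six atoms, and the shape is exo. Every other level you meet today is a single point on those structures. Two questions are open. How high is the barrier at the level of the optimisation? And how far does that number differ when you change the level and keep the structures?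

The level is B3LYP-D3(BJ)/def2-SVP in the gas phase, the energies are given in electronic energy and a barrier is counted from the separated molecules, unless something else is named. For the climb, the calculation arrives at a barrier that comes to 18.1 kcal/mol above the separated molecules, in electronic energy at B3LYP-D3(BJ)/def2-SVP in the gas phase. The step as a whole comes out with a -30.0 kcal/mol reaction energy between the separate, relaxed molecules of the two sides, in electronic energy at B3LYP-D3(BJ)/def2-SVP in the gas phase.

Which level do you take next? Go by the names, and begin with the one whose basis set alone is new. The single point there yields a barrier that comes to 17.1 kcal/mol above the separated molecules, in electronic energy at B3LYP-D3(BJ)/6-31G(d)//B3LYP-D3(BJ)/def2-SVP in the gas phase. For the whole step you get a -29.9 kcal/mol reaction energy between the separate, relaxed molecules of the two sides, in electronic energy at B3LYP-D3(BJ)/6-31G(d)//B3LYP-D3(BJ)/def2-SVP in the gas phase.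

Now keep that basis set and change the functional. Here you find a barrier that comes to 19.5 kcal/mol above the separated molecules, in electronic energy at M06-2X/6-31G(d)//B3LYP-D3(BJ)/def2-SVP in the gas phase. Beside it stands a -36.8 kcal/mol reaction energy between the separate, relaxed molecules of the two sides, in electronic energy at M06-2X/6-31G(d)//B3LYP-D3(BJ)/def2-SVP in the gas phase. And the shift from where you started? In electronic energy in the gas phase, the change from B3LYP-D3(BJ)/def2-SVP to M06-2X/6-31G(d)//B3LYP-D3(BJ)/def2-SVP raises the barrier, counted from the separated molecules, by 1.4 kcal/mol.

Two levels remain, and they share one functional name and differ in basis set. The first of them brings a barrier that comes to 24.0 kcal/mol above the separated molecules, in electronic energy at ωB97X-D/6-311+G(d,p)//B3LYP-D3(BJ)/def2-SVP in the gas phase. The whole step shows a -29.3 kcal/mol reaction energy between the separate, relaxed molecules of the two sides, in electronic energy at ωB97X-D/6-311+G(d,p)//B3LYP-D3(BJ)/def2-SVP in the gas phase. What is the shift this time? In electronic energy in the gas phase, the change from B3LYP-D3(BJ)/def2-SVP to ωB97X-D/6-311+G(d,p)//B3LYP-D3(BJ)/def2-SVP raises the barrier, counted from the separated molecules, by 5.9 kcal/mol.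

The remaining level brings a barrier that comes to 25.4 kcal/mol above the separated molecules, in electronic energy at ωB97X-D/def2-TZVP//B3LYP-D3(BJ)/def2-SVP in the gas phase. With it goes a -28.5 kcal/mol reaction energy between the separate, relaxed molecules of the two sides, in electronic energy at ωB97X-D/def2-TZVP//B3LYP-D3(BJ)/def2-SVP in the gas phase. One shift is left to read: in electronic energy in the gas phase, the change from B3LYP-D3(BJ)/def2-SVP to ωB97X-D/def2-TZVP//B3LYP-D3(BJ)/def2-SVP raises the barrier, counted from the separated molecules, by 7.3 kcal/mol.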